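On the left of `CCC[C:2](CCC)([SiH3:1])[C:6]#[N:8]>>CCC[C:2](CCC)=[C:6]=[N:8][SiH3:1]`, C2 is a quaternary carbon: it carries two propyl chains, the silyl group through Si1, and the cyano group through C6, which is triply bonded to N8. On the right, C2 is doubly bonded to C6, C6 is doubly bonded to N8, and the silyl group sits on N8. As drawn, from left to right, this step is a 1,3 shift of silicon from carbon to nitrogen in alpha-silyl nitriles. Read from the drawing, Si1-N8 forms and Si1-C2 breaks, while C2-C6 rises to a double bond and C6-N8 drops to a double bond.

What did a forecaster make of these atoms from the structures alone? The forecaster pictured silicon sitting over the C2-C6-N8 unit and reaching both ends at once in a single concerted stage. It reasoned that silicon would have to lean toward N8 while still bound to C2, and it concluded that Si1-N8 would change before Si1-C2. The forecaster expected the transition state to lie roughly midway along the path. It argued that bending the linear nitrile and bridging silicon would set the barrier, and it expected the loss of Si1-C2 at such a substituted centre to lower that barrier somewhat.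

Here the level is B3LYP-D3(BJ)/def2-SVP in the gas phase, energies are told in electronic energy and a barrier is measured from the minimum at the reactant end of the path, save where something else is named. Bond orders are Wiberg bond orders in the IAO basis.

Near the start, how far is Si1 from N8, and how much of Si1-C2 remains? 2% into the stretch of the path in which the bonds change, the electronic energy at B3LYP-D3(BJ)/def2-SVP in the gas phase stands at 15.1 kcal/mol above the minimum at the reactant end of the path; Si1-N8 is 2.78 Å long (bond order 0.05), Si1-C2 is 2.00 Å long (0.78).

Where along the stretch does the transition state lie? 40% of the stretch of the path in which the bonds change lies before the transition state.

What do the two bonds at silicon look like at that saddle point? 40% into the stretch of the path in which the bonds change, the electronic energy at B3LYP-D3(BJ)/def2-SVP in the gas phase stands at 51.3 kcal/mol above the minimum at the reactant end of the path; Si1-N8 is 2.17 Å long (bond order 0.25), Si1-C2 is 2.43 Å long (0.24). On its position: the blind forecast that the transition state would be central holds: at the transition state the two forming and breaking bonds stand, on average, at 50% of their change in bond order; under 40% counts as early and over 60% as late, so it is central; the per cent of the stretch measures something else, the place on the way.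

Which of the two bonds at silicon stands further along there? At the transition state, Si1-C2 is further along than Si1-N8.

And where along the stretch does each of them reach its halfway mark? Si1-N8 is half changed at 49% of the stretch of the path in which the bonds change, and Si1-C2 is half changed at 31% of that stretch.

Do Si1-N8 and Si1-C2 change together or one after the other? The blind forecast that Si1-N8 would change before Si1-C2 along the path is one that the numbers lean against: they put Si1-C2 ahead, though not by enough on every measure for a firm call.

How high is the barrier that Si1 has to pass? A second level gives a barrier of 50.0 kcal/mol at ωB97M-V/def2-TZVP//B3LYP-D3(BJ)/def2-SVP in the gas phase, in electronic energy, above the minimum at the reactant end of the path. The path's own level gives a barrier of 51.3 kcal/mol at B3LYP-D3(BJ)/def2-SVP in the gas phase, in electronic energy, above the minimum at the reactant end of the path. The blind forecast of 32.0 kcal/mol for the barrier in electronic energy above the minimum at the reactant end of the path at B3LYP-D3(BJ)/def2-SVP in the gas phase lies 19.3 kcal/mol under the calculated value.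

As for the shape of the path, the blind forecast that the path would run in one stage holds: the path runs in one stage.

Where do Si1-N8 and Si1-C2 stand near the close of the stretch? 99% into the stretch of the path in which the bonds change, the electronic energy at B3LYP-D3(BJ)/def2-SVP in the gas phase stands at 15.8 kcal/mol above the minimum at the reactant end of the path; Si1-N8 is 1.80 Å long (bond order 0.78), Si1-C2 is 3.25 Å long (0.04). The path goes on beyond the point at 99% of that stretch: the energy there is still 9.8 kcal/mol above the minimum at the product end of the path. The calculation gives a 6.0 kcal/mol reaction energy at B3LYP-D3(BJ)/def2-SVP in the gas phase, in electronic energy, between the minima at the two ends of the path.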